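Which groups sit at the reacting atoms? Look at the reaction as drawn, and read the left side with me: `c1coc(-c2ccc[c:2]([N+:6]#[C-:3])c2)c1>>c1coc(-c2ccc[c:2]([C:3]#[N:6])c2)c1`. The step drawn here, read from left to right, is a rearrangement of an isocyanide to a nitrile.

You have a benzene ring with two substituents on it. C2 is a ring carbon, and it carries the isocyano group through N6, the nitrogen of that group. N6 bears a formal positive charge. C3, the terminal carbon of the group, bears a formal negative charge and has no other neighbour than N6, with a triple bond drawn between these two atoms. What stands next to C2? Its two neighbours in the benzene ring are carbons, and each of them carries a hydrogen. The second substituent is a furan, a five-membered ring with one oxygen. It is joined to the benzene ring through the furan carbon next to that oxygen, and you count one ring carbon between its point of attachment and C2, which places the two substituents meta to each other. None of the furan atoms carries a label.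

Which bonds change, then? You can name two, and both are at C2. C2-N6 breaks. C2-C3 forms. The triple bond between C3 and N6 is drawn on both sides of the arrow. What is new in the product? C2 now bears C3, N6 is the terminal atom of a cyano group, and the formal charges are gone.

Barriers from the reactant at its lowest located minimum, in electronic energy, in the gas phase, on geometries optimised at B3LYP-D3(BJ)/def2-SVP. Between B3LYP-D3(BJ)/def2-SVP and ωB97M-V/def2-TZVP this step's barrier moves by -5.0 kcal/mol: from 42.2 kcal/mol to 37.2 kcal/mol. Its class, 192 steps computed alike, has a median of -5.0 kcal/mol for that change, with eight of ten from -5.7 kcal/mol to -4.8 kcal/mol: this step lies inside that span. In eight of ten or more of these steps the class's median, added to the barrier at B3LYP-D3(BJ)/def2-SVP, gave the barrier at ωB97M-V/def2-TZVP to within 0.7 kcal/mol: on a next step of the class computed alike allow for that much. For this step too the sum came within the allowance: 37.2 kcal/mol, 0.0 kcal/mol from its barrier at ωB97M-V/def2-TZVP.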